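`O=[C:3]=[CH:8]F.FC(F)(F)[CH:6]=[O:9]>>O=[C:3]1[C@@H:8](F)[C@@H:6](C(F)(F)F)[O:9]1`

`O=[C:3]=[CH:8]F.C[CH:6]=[O:9]>>C[C@H:6]1[C@@H:8](F)[C:3](=O)[O:9]1`

Read from left to right, both reactions drawn here are of one class: each is a [2+2] cycloaddition of a ketene with a carbonyl compound to a beta-lactone.

The single change between the two structures is the group on C6: a trifluoromethyl group in the trifluoromethyl member, a methyl group in the methyl member. Everything else in the drawings is shared. The ketene partner is the same molecule in both: C3 carries the terminal oxygen and is doubly bonded to C8, and C8 carries one fluorine and one hydrogen. The other partner is an aldehyde in both: C6 carries one hydrogen plus the varied group and is doubly bonded to O9. For both members, two bonds form: C8-C6 joins the ketene's C8 to the aldehyde carbon, and C3-O9 joins the ketene's C3 to the aldehyde oxygen. No bond breaks in the drawing. C8-C3 drops to a single bond, and C6-O9 drops to a single bond. The varied group is thus attached directly to an atom that gains a bond, C6, and takes no part in either new bond itself. Each product is a lactone with a four-membered ring. On that ring, C3 keeps its exocyclic oxygen as the carbonyl, C8 holds the fluorine and a hydrogen, and C6 holds the varied group and a hydrogen.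

Both levels use one set of geometries, optimised at B3LYP-D3(BJ)/def2-SVP; no lower barrier is named where the two lie within 1.0 kcal/mol; either member's barrier starts from the separated molecules; all barriers here are electronic energies in the gas phase. For the trifluoromethyl member the barrier at M06-2X/def2-TZVP is 13.0 kcal/mol, for the methyl member it is 13.5 kcal/mol: 0.5 kcal/mol apart, and so too close to call. The trifluoromethyl member's barrier stands at 11.7 kcal/mol and the methyl member's at 12.8 kcal/mol at ωB97M-V/def2-TZVP; the trifluoromethyl member's is the lower by 1.1 kcal/mol. Set against M06-2X/def2-TZVP, ωB97M-V/def2-TZVP moves the trifluoromethyl member's barrier by -1.3 kcal/mol and the methyl member's by -0.7 kcal/mol; the gap between the two, counted as the methyl member's barrier less the trifluoromethyl member's, changes from +0.5 kcal/mol to +1.1 kcal/mol, by 0.6 kcal/mol. Across 461 counted pairs of 357 reactions in this class, a gap moves by 0.2 kcal/mol in the median where a barrier moves by 1.0 kcal/mol (sizes alone), and by 0.6 kcal/mol or less in eight pairs of ten; of the 335 pairs whose gap is called at M06-2X/def2-TZVP, the order at ωB97M-V/def2-TZVP is the same in 322, the reverse in none and too close to call in 13; this pair is among those counted. Where a further pair of the class comes in, the estimate of the gap at ωB97M-V/def2-TZVP is the gap at M06-2X/def2-TZVP, to within 0.6 kcal/mol in eight cases of ten; a barrier by itself moves by 1.0 kcal/mol in the median, at least twice as far as a gap (0.2 kcal/mol); what is counted is what the change of level does to a pair's gap, not the error of either level. For this pair the gap's move is 0.6 kcal/mol: within the 0.6 kcal/mol that covers eight cases of ten; the order of the two is too close to call at M06-2X/def2-TZVP and called at ωB97M-V/def2-TZVP, with the trifluoromethyl member the lower.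

How often such an estimate holds was counted on some computed cases of the class; for further cases it may hold less often.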